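In `O=[N+]([O-])c1ccc([N:7]=[N+:9]=[N-:6])cc1` the benzene ring with its nitro group sits on N7, N9 stands in the middle of the azide chain, and N6 is its open end. In `C/[CH:4]=[CH:8]\C=O` an aldehyde group sits on C8 and a methyl group on C4, and these two carbons share the double bond.

Which atoms join up? The step as drawn is `O=[N+]([O-])c1ccc([N:7]=[N+:9]=[N-:6])cc1.C/[CH:4]=[CH:8]\C=O>>C[C@H:4]1[N:6]=[N:9][N:7](c2ccc([N+](=O)[O-])cc2)[C@H:8]1C=O`. As drawn, from left to right, this step is a 1,3-dipolar cycloaddition of an azide to an alkene.

The new bond N7-C8 joins the nitrogen with the benzene ring to the carbon with the aldehyde group. The new bond N6-C4 joins the open end of the azide chain to the carbon with the methyl group. C8-C4 drops to a single bond, and so does N7-N9.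

Where was the saddle point of this step found? It was optimised at B3LYP-D3(BJ)/def2-SVP, in gas phase, as were the minima on both sides. In it the reacting atoms form a ring of five atoms, and the carbonyl group on C8 is s-trans, with its oxygen on the side of its bond to C8 away from the double bond C8-C4.

How high is this saddle point, and how far does that number differ when other levels are applied to the same structures? What follows is electronic energy at B3LYP-D3(BJ)/def2-SVP in the gas phase, with each barrier counted from the separated molecules, wherever nothing else is named.

Take first the level that differs from the geometry's own in its basis set alone. From B3LYP-D3(BJ)/def2-SVP to B3LYP-D3(BJ)/6-31G(d)//B3LYP-D3(BJ)/def2-SVP the barrier, counted from the separated molecules, falls by 2.1 kcal/mol; both barriers are in electronic energy in the gas phase.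

The next level keeps the basis set of the optimisation and has another functional. From B3LYP-D3(BJ)/def2-SVP to PBE0-D3(BJ)/def2-SVP//B3LYP-D3(BJ)/def2-SVP the barrier, counted from the separated molecules, moves by 0.4 kcal/mol: the two values count as about the same; both barriers are in electronic energy in the gas phase.

The third level differs from the geometry's own in both functional and basis set. From B3LYP-D3(BJ)/def2-SVP to ωB97X-D/6-311+G(d,p)//B3LYP-D3(BJ)/def2-SVP the barrier, counted from the separated molecules, rises by 4.6 kcal/mol; both barriers are in electronic energy in the gas phase.

What, then, is the barrier in each case? The optimised structures themselves carry a barrier of 13.1 kcal/mol in electronic energy above the separated molecules at B3LYP-D3(BJ)/def2-SVP in the gas phase. The first single point gives a barrier of 11.0 kcal/mol in electronic energy above the separated molecules at B3LYP-D3(BJ)/6-31G(d)//B3LYP-D3(BJ)/def2-SVP in the gas phase. The second single point gives a barrier of 12.7 kcal/mol in electronic energy above the separated molecules at PBE0-D3(BJ)/def2-SVP//B3LYP-D3(BJ)/def2-SVP in the gas phase. The third comes out as a barrier of 17.7 kcal/mol in electronic energy above the separated molecules at ωB97X-D/6-311+G(d,p)//B3LYP-D3(BJ)/def2-SVP in the gas phase.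

What lies between the two sides of the step, taken in the same order? The optimised structures carry a reaction energy that comes to -24.5 kcal/mol in electronic energy between the separate, relaxed molecules of the two sides at B3LYP-D3(BJ)/def2-SVP in the gas phase. The first single point gives a reaction energy that comes to -26.4 kcal/mol in electronic energy between the separate, relaxed molecules of the two sides at B3LYP-D3(BJ)/6-31G(d)//B3LYP-D3(BJ)/def2-SVP in the gas phase. The second single point gives a reaction energy that comes to -32.2 kcal/mol in electronic energy between the separate, relaxed molecules of the two sides at PBE0-D3(BJ)/def2-SVP//B3LYP-D3(BJ)/def2-SVP in the gas phase. The third comes out as a reaction energy that comes to -29.7 kcal/mol in electronic energy between the separate, relaxed molecules of the two sides at ωB97X-D/6-311+G(d,p)//B3LYP-D3(BJ)/def2-SVP in the gas phase.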